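`C[CH2:5][CH2:11][NH:13]C=O>>O=C[NH+:13]=[CH-:11].C[CH3:5]` is the first reaction, and `N#C[c:2]1[n:10][n:4][nH:1][cH:3]1>>N#C[C:2]#[CH:3].[N-:10]=[N+:4]=[NH:1]` is the second reaction. Notes for my own later use, starting from the drawings and working forward.

The first reaction starts from one molecule, `C[CH2:5][CH2:11][NH:13]C=O`. It is a formamide that bears a propyl group on its nitrogen. Reading along the chain: an unlabelled methyl group, then the methylene carbon C5, then the methylene carbon C11, which is bonded to N13. H11 is one of the two hydrogens on C11. N13 carries a hydrogen of its own and the formyl group, and both of these stay where they are. One bond forms and two break. C5-C11 breaks, and the chain comes apart between its middle carbon and the carbon next to nitrogen. C11-H11 breaks and C5-H11 forms: the hydrogen hops from one carbon to the neighbouring carbon. At the saddle point three of the four named atoms, C5, C11 and H11, form a ring; C11-N13, which rises to a double bond, lies outside it. What comes out: `C[CH3:5]` is ethane, made of the old methyl group and C5, with the former H11 now on C5. The other fragment, `O=C[NH+:13]=[CH-:11]`, keeps the formyl group and N13 with its hydrogen. In it C11 holds one remaining hydrogen and a formal negative charge, and N13 holds a formal positive charge. The starting amide is drawn with neither charge. Counting off the drawing, the reactant has nine bonds to hydrogen: three on the methyl group, two on C5, two on C11, one on N13 and one on the formyl carbon.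

Each barrier is counted from the minimum at the reactant end of the path; all stand at ωB97M-V/def2-TZVP on geometries from B3LYP-D3(BJ)/def2-SVP in the gas phase. Temperature 298.15 K; zero-point and thermal terms from a frequency calculation at B3LYP-D3(BJ)/def2-SVP. The barrier of the first reaction, kind by kind, in kcal/mol: 89.6 (electronic energy), 84.3 (with zero-point energy), 84.6 (enthalpy), 84.2 (free energy, harmonic, 1 atm), 84.0 (free energy, low modes after Grimme, 1 M).

The second reaction also starts from one molecule, `N#C[c:2]1[n:10][n:4][nH:1][cH:3]1`. It is a triazole with a cyano group: a five-membered ring of two carbons and three nitrogens in a row. Going round: C2 bears the cyano group, then come N10 and N4, which bear nothing outside the ring, then N1 with its hydrogen, then C3 with its hydrogen, and C3 is bonded back to C2. Two bonds break and none forms. C2-N10 breaks and C3-N1 breaks; these are the two carbon-nitrogen bonds of the ring, one at each carbon. The ring splits into a two-carbon part and a three-nitrogen part. `N#C[C:2]#[CH:3]` is cyanoacetylene: C2 still holds the cyano group, C3 still holds its hydrogen, and the link between the two carbons is drawn as a triple bond. `[N-:10]=[N+:4]=[NH:1]` is hydrazoic acid: N10, N4 and N1 in a chain, with N1 keeping its hydrogen, N4 drawn with a formal positive charge and N10 with a formal negative charge. Every hydrogen stays on the atom where it began. The reactant has two bonds to hydrogen, one on N1 and one on C3.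

The barrier of the second reaction, kind by kind, in kcal/mol: 90.7 (electronic energy), 86.2 (with zero-point energy), 87.2 (enthalpy), 85.2 (free energy, harmonic, 1 atm), 85.3 (free energy, low modes after Grimme, 1 M). A move of the standard state from 1 atm to 1 M changes neither free-energy barrier: one species goes in and one saddle point comes out in each reaction. Apart from the standard state, the last step moves the first reaction's barrier by about -0.1 and the second's by about +0.1 kcal/mol: the low modes' treatment after Grimme.

Now side by side, off the drawings. Alike: each reactant is a single neutral molecule, each ends as two fragments, and in each case one fragment is drawn with opposite formal charges on neighbouring atoms, the positive one on nitrogen. Each carries a group that rides along untouched, the formyl group in the first reaction and the cyano group in the second reaction. Different: the first reaction begins from an open chain and the second reaction from a ring. The first reaction makes one new bond, the second reaction makes none. The cut in the chain runs between two carbons, while both cuts in the ring run between carbon and nitrogen. One product of the first reaction is a plain hydrocarbon; both products of the second reaction contain nitrogen.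

On the hydrogen question and on the count of molecules, in the first reaction a hydrogen is among the atoms whose bonds form or break, in the second reaction none is; both start from one molecule and end as more than one. With the amide chain set against the triazole ring, the calculation finds that the first reaction's barrier less the second's is -1.1 kcal/mol in electronic energy and -1.3 kcal/mol in free energy (low modes after Grimme, 1 M): the gap moves by no more than 1.0 kcal/mol. H11 goes from C11 to C5, and among the 830 reactions from one molecule, where a hydrogen goes from carbon to carbon, the zero-point step has a median of -3.7 and its first and last tenth at -5.2 and -2.7 kcal/mol: the first reaction's, -5.3 kcal/mol, lies below the first. The splitting of the ring leaves both hydrogens in place; -4.5 kcal/mol is the second reaction's zero-point step; the 5,257 reactions from one molecule with no hydrogen among the atoms whose bonds form or break have a median of -1.9, with the first tenth at -3.3 and the last at -0.8 kcal/mol: it lies below the first. Chain and ring next to each other: adding zero-point energy moves the first reaction's barrier by -5.3 and the second reaction's by -4.5 kcal/mol: the first reaction's step is the lower by 0.8 kcal/mol. Back to the bonds to hydrogen counted off the two drawings: above 2,500 cm-1 the first reaction has nine modes in the reactant and eight at the saddle point, the second two and two; in both the first count equals the number of bonds to hydrogen atoms. With the bonds to hydrogen taken apart from everything else, the modes above 2,500 cm-1 move the first reaction's barrier by -4.4 and the second's by -0.1 kcal/mol: the first reaction's part is the lower by 4.3 kcal/mol; all other modes together move the first's by -0.9 and the second's by -4.4 kcal/mol. As in 78 of 100 pairs of this kind, the reaction with a hydrogen among the atoms whose bonds form or break has the lower zero-point step. The modes above 2,500 cm-1 are the stretches of the bonds to hydrogen; in the first reaction the hydrogen whose bond breaks has no such stretch at the saddle point, and that stretch's zero-point energy comes off the barrier.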